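`N#C[C:6]#[N+:8][O-:3].CS[CH:7]=[CH2:1]`

Two bonds have to be made in this case, C6-C1 and O3-C7, and none is broken outright. The partners are `N#C[C:6]#[N+:8][O-:3]`, in which C6 carries a cyano group and is triply bonded to N8, which in turn bears the formally anionic O3, and `CS[CH:7]=[CH2:1]`, an alkene whose C7 carries a methylsulfanyl group while C1 is an unsubstituted methylene end. The product, `CS[C@H:7]1[O:3][N:8]=[C:6](C#N)[CH2:1]1`, is a ring of five atoms as drawn. In it C6-N8 has dropped to a double bond and C1-C7 has dropped to a single bond. The sulfur substituent ends up on the ring carbon next to oxygen, and the cyano group remains on C6.

The drawn structures fix the connectivity and leave the course of the reaction open. Where along the path does the transition state lie? How high is it? Do the two new bonds develop in step, or does one trail the other? These questions are taken in turn, moving from the reactant end of the path to the product end.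

Two conventions are needed beforehand. Throughout, by bond order is meant the Wiberg bond order in the IAO basis. In addition, energies are given in electronic energy at B3LYP-D3(BJ)/def2-SVP in the gas phase, unless something else is named, and a barrier is counted from the complex of the two partners.

The place to begin is the reactant end, where the quantities of interest are the two separations across which the partners must join. In the calculation, at 2% of the stretch of the path in which the bonds change the electronic energy at B3LYP-D3(BJ)/def2-SVP in the gas phase is 7.8 kcal/mol above the complex of the two partners, with C6-C1 at 2.53 Å (bond order 0.07), O3-C7 at 2.79 Å (0.04).

The next matter is the position of the saddle point, where the reacting atoms form a ring of five atoms. On the computed path, the transition state lies at 22% of the stretch of the path in which the bonds change. By the criterion of bond change, judged by how far the bond changes have come, the transition state is early.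

Its height is then the question. The path's own level yields a barrier of 11.4 kcal/mol in electronic energy above the complex of the two partners at B3LYP-D3(BJ)/def2-SVP in the gas phase. A single-point evaluation on the same geometry returns a barrier of 14.1 kcal/mol in electronic energy above the complex of the two partners at ωB97M-V/def2-TZVP//B3LYP-D3(BJ)/def2-SVP in the gas phase.

Beyond the saddle point, attention goes to the product end of the stretch, and again to the same two contacts, now within the closing ring. There, at 99% of the stretch of the path in which the bonds change the electronic energy at B3LYP-D3(BJ)/def2-SVP in the gas phase is 32.5 kcal/mol below the complex of the two partners, with C6-C1 at 1.52 Å (bond order 0.97), O3-C7 at 1.61 Å (0.81).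

What remains is the relative timing of the two new bonds and the overall form of the profile. Regarding the form, the path runs in one stage. The timing can be stated through the point at which each bond passes the midpoint of its own change. For the carbon-carbon contact, C6-C1 reaches half of its change at 34% of the stretch of the path in which the bonds change. For the carbon-oxygen contact, O3-C7 reaches half of its change at 64% of that stretch. As a matter of sequence, along the path O3-C7 lags behind C6-C1.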